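`FC(F)(F)c1ccc([N:9]=[N+:2]=[N-:3])cc1.C=CC[CH:8]=[CH2:4]`

Let us put the bonds on the board and leave everything else for later. N9-C8 forms and N3-C4 forms; those are the two new bonds, and nothing in the drawing breaks outright. The partners are the aryl azide `FC(F)(F)c1ccc([N:9]=[N+:2]=[N-:3])cc1`, with a trifluoromethyl group across the ring from the azide, and the diene `C=CC[CH:8]=[CH2:4]`, of which one vinyl end reacts while the other stays as an allyl side chain. What we are heading for is `C=CC[C@@H:8]1[N:9](c2ccc(C(F)(F)F)cc2)[N:2]=[N:3][CH2:4]1`.

We read the connectivity slowly. N9 is the azide nitrogen that carries the aryl ring, N2 is the middle nitrogen, N3 is the terminal one. C8 is the inner alkene carbon, the one that bears the methylene group leading to the spectator alkene, and C4 is the terminal methylene end. In the drawings C8-C4 drops to a single bond, and N9-N2 drops to a single bond as well. The reacting atoms N9, N2, N3, C4 and C8 form a ring of five atoms at the transition state, and the product keeps those five atoms as its ring.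

So the questions stand as follows. Where along the path does the transition state lie? Do the bonds change in one go or in separate episodes? How high is the barrier? We write these down and leave them open.

Two conventions are needed for the walk: bond orders are Wiberg bond orders in the IAO basis, and energies are given in electronic energy at B3LYP-D3(BJ)/def2-SVP in the gas phase, unless something else is named, and a barrier is counted from the complex of the two partners.

Now we start at the reactant end and look at the two nitrogen-carbon gaps, N9 to C8 and N3 to C4. 3% into the stretch of the path in which the bonds change, the electronic energy at B3LYP-D3(BJ)/def2-SVP in the gas phase stands at 10.3 kcal/mol above the complex of the two partners; N9-C8 is 2.57 Å long (bond order 0.05), N3-C4 is 2.60 Å long (0.06).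

Next we ask where the top is. In the calculation, the transition state comes at 43% of the stretch of the path in which the bonds change, and judged by how far the bond changes have come, the transition state is early. At that top the computed profile shows a barrier in electronic energy above the complex of the two partners at B3LYP-D3(BJ)/def2-SVP in the gas phase that comes to 18.9 kcal/mol. A single-point energy on the same geometry yields a barrier in electronic energy above the complex of the two partners at ωB97M-V/def2-TZVP//B3LYP-D3(BJ)/def2-SVP in the gas phase that comes to 23.2 kcal/mol.

Then the question of episodes. As the bond orders are traced from one end to the other, along the path the bonds change in one stage. For each new bond we can also ask where its own midpoint falls: N9-C8 reaches half of its change at 60% of the stretch of the path in which the bonds change, and N3-C4 reaches half of its change at 51% of that stretch.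

Finally we move past the top, toward the product side, and look once again at the same two contacts and at the energy relative to our zero. What do the two new bonds look like there, and where does the energy stand? 76% into the stretch of the path in which the bonds change, the electronic energy at B3LYP-D3(BJ)/def2-SVP in the gas phase stands at 5.8 kcal/mol above the complex of the two partners; N9-C8 is 1.91 Å long (bond order 0.65), N3-C4 is 1.69 Å long (0.83).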